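`C=C[N:2]=[N+:9]=[N-:7].CCO[C:8](C)=[CH2:1]`

One group is all I change: the ethoxy group on C8 of `[CH2:1]=[C:8](C)OCC` gives way to the acetyl group on C8 of `C=C(C)C(C)=O`. The partner stays the same in both reactions, `C=CN=[N+]=[N-]`. I write out the ethoxy reaction and read its labels: `C=C[N:2]=[N+:9]=[N-:7].CCO[C:8](C)=[CH2:1]>>C=C[N:2]1[N:9]=[N:7][C@@:8](C)(OCC)[CH2:1]1`. N2 bonds to C1. N7 bonds to C8. Two bonds form, and a ring of five atoms closes. C1-C8 drops to a single bond. N2-N9 drops to a single bond. The varied group therefore stands directly on an atom that takes on a new bond.

That leaves me two questions. How far does the barrier move when the group changes? And which new bond answers to the change: N7-C8, at the carbon that carries the group, or N2-C1, at the methylene end?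

I fix the setting now: the setting, unless another is named: electronic energy, ωB97M-V/def2-TZVP//B3LYP-D3(BJ)/def2-SVP, the gas phase, with a barrier measured from the separated molecules. On to the barrier itself. From the acetyl member to the ethoxy member the barrier in electronic energy above the separated molecules at ωB97M-V/def2-TZVP//B3LYP-D3(BJ)/def2-SVP in the gas phase goes up by 7.3 kcal/mol, from 18.6 kcal/mol to 25.9 kcal/mol.

Now the two transition states, one bond at a time. The group sits on C8, so I take N7-C8 now. N7-C8 at the transition state of the acetyl member, 2.27 Å, is longer than that bond at the transition state of the ethoxy member, 2.15 Å. Then the other new bond, N2-C1. N2-C1 at the transition state of the acetyl member, 2.08 Å, is shorter than that bond at the transition state of the ethoxy member, 2.13 Å.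

I hold the two new bonds against each other inside each member. N2-C1 at the transition state of the acetyl member, 2.08 Å, is shorter than N7-C8, 2.27 Å. N2-C1 at the transition state of the ethoxy member, 2.13 Å, and N7-C8, 2.15 Å, are about the same.

Lengths done, I turn to the bonding itself, and by bond order is meant the Wiberg bond order in the IAO basis, at B3LYP-D3(BJ)/def2-SVP. How far has each new bond come? I stay with N7-C8 for a moment. The share of its change in bond order that N7-C8 has made at the transition state of the acetyl member, 29%, is smaller than that at the transition state of the ethoxy member, 35%. Now N2-C1. The share of its change in bond order that N2-C1 has made at the transition state of the acetyl member, 37%, and that at the transition state of the ethoxy member, 36%, are about the same. Where do these saddle points stand on the path? The transition state is early in both members.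

Next I go to the end of the step, the two products. The reaction energy in electronic energy between the separate, relaxed molecules of the two sides at ωB97M-V/def2-TZVP//B3LYP-D3(BJ)/def2-SVP in the gas phase for the ethoxy member, -30.4 kcal/mol, is higher than that for the acetyl member, -32.2 kcal/mol.

I look at the two barriers once more, with the energies of the geometry calculation. The barrier in electronic energy above the separated molecules at B3LYP-D3(BJ)/def2-SVP in the gas phase for the ethoxy member, 19.0 kcal/mol, is higher than that for the acetyl member, 11.9 kcal/mol.

Does the barrier go along with the N7-C8 distance at the transition state?

In this pair the lower barrier in electronic energy above the separated molecules at ωB97M-V/def2-TZVP//B3LYP-D3(BJ)/def2-SVP in the gas phase goes with the longer N7-C8 distance at the transition state.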